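`O=[C:1]=[CH:2]C(F)(F)F.CC(C)(C)OC[CH:6]=[O:7]>>CC(C)(C)OC[C@@H:6]1[C@H:2](C(F)(F)F)[C:1](=O)[O:7]1`

`O=[C:1]=[CH:2]C(F)(F)F.COC(=O)OC[CH:6]=[O:7]>>COC(=O)OC[C@@H:6]1[C@H:2](C(F)(F)F)[C:1](=O)[O:7]1`

As drawn, from left to right, either reaction is a [2+2] cycloaddition of a ketene with a carbonyl compound to a beta-lactone.

Both the tert-butoxy member and the methoxycarbonyloxy member start from the same ketene. Its central carbon, C1, carries a doubly bonded oxygen and is doubly bonded to C2, and C2 bears one hydrogen and a trifluoromethyl group. The second partner in each reaction is an aldehyde, with C6 as its carbonyl carbon and O7 as its carbonyl oxygen; C6 bears one hydrogen and a methylene carbon. Two new bonds form, the same in both members: C2-C6 joins the substituted ketene carbon to the aldehyde carbon, and C1-O7 joins the central ketene carbon to the aldehyde oxygen. No bond breaks as drawn. C2-C1 drops to a single bond, and C6-O7 drops to a single bond.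

The one change between the members lies in the group on the methylene carbon. In the tert-butoxy member, that carbon bears an oxygen joined to a carbon with three methyl groups. In the methoxycarbonyloxy member, it bears an oxygen joined to a carbonyl carbon that carries a methoxy group. The methylene carbon stands next to C6, and the group's attached oxygen lies two bonds from C6, on no atom that gains or loses a bond.

Each product is a beta-lactone, with a four-membered ring. C1 keeps its oxygen as the exocyclic carbonyl, C2 keeps the trifluoromethyl group, and C6 keeps the methylene carbon with its group. C2 and C6 are stereocentres in each product.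

The energies at both levels rest on the geometries optimised at B3LYP-D3(BJ)/def2-SVP; at 1.0 kcal/mol or less a gap counts as too close to call; the two barriers have one kind of zero: the separated molecules; every barrier below is an electronic energy in the gas phase.

At B3LYP-D3(BJ)/def2-SVP one finds a barrier of 18.4 kcal/mol for the tert-butoxy member and of 20.2 kcal/mol for the methoxycarbonyloxy member; the tert-butoxy member's is the lower by 1.8 kcal/mol.

At B3LYP-D3(BJ)/def2-TZVP the barrier is 23.1 kcal/mol for the tert-butoxy member and 25.2 kcal/mol for the methoxycarbonyloxy member, a gap of 2.1 kcal/mol with the tert-butoxy member as the lower.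

From B3LYP-D3(BJ)/def2-SVP to B3LYP-D3(BJ)/def2-TZVP the tert-butoxy member's barrier moves by +4.7 kcal/mol and the methoxycarbonyloxy member's by +5.0 kcal/mol; the gap between the two, counted as the methoxycarbonyloxy member's barrier less the tert-butoxy member's, changes from +1.8 kcal/mol to +2.1 kcal/mol, by 0.3 kcal/mol.

Among 461 counted pairs that 357 reactions of the class form, the sizes of the moves have these medians: 2.8 kcal/mol for a barrier, 0.4 kcal/mol for a gap; for eight of ten gaps the move is 0.8 kcal/mol or less; where the gap is called at B3LYP-D3(BJ)/def2-SVP, in 338 pairs, the order holds at B3LYP-D3(BJ)/def2-TZVP in 323, turns in none and is too close to call in 15; this pair is among those counted.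

Should a further pair of this class come up, the estimate of the gap at B3LYP-D3(BJ)/def2-TZVP is the gap at B3LYP-D3(BJ)/def2-SVP, to within 0.8 kcal/mol in eight cases of ten; a barrier by itself moves by 2.8 kcal/mol in the median, at least twice as far as a gap (0.4 kcal/mol); none of these numbers says how accurate either level is.

This pair's own move of the gap, 0.3 kcal/mol, lies within the 0.8 kcal/mol of eight in ten; the order of the two holds, with the tert-butoxy member the lower at B3LYP-D3(BJ)/def2-SVP as at B3LYP-D3(BJ)/def2-TZVP.

How often such an estimate holds was counted on some computed cases of the class; for further cases it may hold less often.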